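On seeing the structures, the forecaster thought of a carbon-hydrogen bond being added across a carbon-nitrogen double bond. The whole change is `C[C:3](C)=[NH:7].C[CH:9](N)N>>C[C:3](C)([NH2:7])[C:9](C)(N)N`. C9-C3 forms, H9-N7 forms and C9-H9 breaks, while C3-N7 drops to a single bond. The reacting atoms C9, H9, N7 and C3 close a ring of four atoms at the transition state.

How costly would such a ring be? The forecaster reasoned that the hydrogen would have to move within a tight ring. It reasoned that the orbitals of the breaking and forming bonds could not all overlap well at once, so the transfer should be costly.

What would the groups do to that cost? The forecaster argued that the two amino groups on C9 would make H9 hydridic. It pictured C9 as an incipient stabilised cation, which it mistakenly thought should suit an imine whose nitrogen would take the hydrogen and whose carbon would take the carbon; in fact a hydride suits an imine's electrophilic carbon, and a cation its nucleophilic nitrogen. The forecaster thought that this supposed match in polarity would ease the barrier compared with an unactivated alkane. Against this, the forecaster expected a price for joining two fully substituted carbons. The forecaster weighed these effects, and its expected barrier came from that balance.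

What would the saddle point look like? The forecaster expected C9-C3 to be still long there. It expected C9-H9 to be moderately stretched. The forecaster judged that an energy-releasing reaction with an incomplete heavy-atom bond should have a central transition state.

Now the names of the two molecules: partner A is `C[CH:9](N)N`, which bears H9 and C9, and partner B is `C[C:3](C)=[NH:7]`, which bears C3 and N7.

Where do the atoms stand at the saddle point? The optimised structure has a C9-C3 distance of 2.26 Å at the transition state. The forecast of 2.20 Å for C9-C3 is 0.06 Å shorter than the calculated value and counts as a hit.

The next bond to ask about is the one that gives up the hydrogen. It begins with a C9-H9 distance of 1.11 Å at the reactant end of the path, and at the top of the path the calculation finds a C9-H9 distance of 1.57 Å at the transition state. On this stretch, the forecast of 1.35 Å for C9-H9 is 0.22 Å shorter than the calculated value. The hydrogen meanwhile shows an H9-N7 distance of 1.35 Å.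

Which atoms move in the crossing itself? The saddle point carries a single imaginary frequency of 1927i cm-1. In that motion C9-H9 makes up 52% of the stretching of the three forming and breaking bonds in the imaginary mode, and H9-N7 makes up 47% of the stretching of the three forming and breaking bonds in the imaginary mode.

How much of each bond has changed? A word on definitions: charges are IAO charges and bond orders are Wiberg bond orders in the IAO basis. By that count C9-H9 stands at 83% of its change in bond order at the transition state, whereas C9-C3 stands at 32% of its change in bond order. For the hydrogen's new bond, H9-N7 stands at 32% of its change in bond order. Across the set, on average the three forming and breaking bonds stand at 49% of their change in bond order. As to where the saddle point lies, the blind forecast that the transition state would be central holds: the transition state is central.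

What does it cost to bend each molecule into this shape? The convention is needed now: energies are given in electronic energy at B3LYP-D3(BJ)/def2-SVP in the gas phase, unless something else is named, and a barrier is counted from the complex of the two partners. For the molecule that gives up the hydrogen the calculation yields an electronic distortion energy of partner A of 53.9 kcal/mol at B3LYP-D3(BJ)/def2-SVP in the gas phase. Its counterpart requires an electronic distortion energy of partner B of 20.8 kcal/mol at B3LYP-D3(BJ)/def2-SVP in the gas phase.

How high is the climb from the complex? At the two other levels the result is a barrier in electronic energy above the complex of the two partners at M06-2X/def2-TZVP//B3LYP-D3(BJ)/def2-SVP in the gas phase that comes to 84.2 kcal/mol and a barrier in electronic energy above the complex of the two partners at ωB97M-V/def2-TZVP//B3LYP-D3(BJ)/def2-SVP in the gas phase that comes to 86.1 kcal/mol. At the level of the geometry the reaction has a barrier in electronic energy above the complex of the two partners at B3LYP-D3(BJ)/def2-SVP in the gas phase that comes to 81.5 kcal/mol. The blind forecast of 45.0 kcal/mol for the barrier in electronic energy above the complex of the two partners at B3LYP-D3(BJ)/def2-SVP in the gas phase lies 36.5 kcal/mol under the calculated value.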